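Question: for the step `COC(=O)C[C:7]#[N+:5][S-:2].C[CH:4]=[CH2:1]>>COC(=O)C[C:7]1=[N:5][S:2][C@H:4](C)[CH2:1]1`, what barrier and what reaction energy does each level of theory give for this one saddle point?

Two bonds form, C7-C1 and S2-C4, and no bond breaks as drawn. C1-C4 drops to a single bond. C7-N5 is drawn triple in `COC(=O)C[C:7]#[N+:5][S-:2]` and double in `COC(=O)C[C:7]1=[N:5][S:2][C@H:4](C)[CH2:1]1`. The formal charges on N5 and S2 are gone in the product, where C7, N5, S2, C4 and C1 make up a five-membered ring. The methyl group stands on C4, and the ester-bearing methylene stands on C7. The step drawn here, read from left to right, is a 1,3-dipolar cycloaddition of a nitrile sulfide to an alkene.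

The saddle point and the minima on both sides were optimised at B3LYP-D3(BJ)/def2-SVP, and every other level in this answer is a single point on those geometries. How high does each level place the saddle point? What reaction energy belongs to it, and what shift separates it from the geometry's own level?

Barriers are counted from the separated molecules; unless something else is named they are given in electronic energy, in the gas phase, at B3LYP-D3(BJ)/def2-SVP. The calculation starts from a barrier of 4.7 kcal/mol in electronic energy above the separated molecules at B3LYP-D3(BJ)/def2-SVP in the gas phase. For the whole step, the same level yields a reaction energy in electronic energy between the separate, relaxed molecules of the two sides at B3LYP-D3(BJ)/def2-SVP in the gas phase that comes to -49.0 kcal/mol.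

What does PBE0-D3(BJ)/def2-TZVP give? The saddle point comes out with a barrier of 5.7 kcal/mol in electronic energy above the separated molecules at PBE0-D3(BJ)/def2-TZVP//B3LYP-D3(BJ)/def2-SVP in the gas phase. The step as a whole has a reaction energy in electronic energy between the separate, relaxed molecules of the two sides at PBE0-D3(BJ)/def2-TZVP//B3LYP-D3(BJ)/def2-SVP in the gas phase that comes to -56.1 kcal/mol.

Then comes M06-2X/6-311+G(d,p), with a barrier of 9.1 kcal/mol in electronic energy above the separated molecules at M06-2X/6-311+G(d,p)//B3LYP-D3(BJ)/def2-SVP in the gas phase. Beside it stands a reaction energy in electronic energy between the separate, relaxed molecules of the two sides at M06-2X/6-311+G(d,p)//B3LYP-D3(BJ)/def2-SVP in the gas phase that comes to -52.1 kcal/mol. As for the shift, in electronic energy in the gas phase, the change from B3LYP-D3(BJ)/def2-SVP to M06-2X/6-311+G(d,p)//B3LYP-D3(BJ)/def2-SVP raises the barrier, counted from the separated molecules, by 4.4 kcal/mol.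

The single point at ωB97M-V/def2-TZVP supplies a barrier of 9.2 kcal/mol in electronic energy above the separated molecules at ωB97M-V/def2-TZVP//B3LYP-D3(BJ)/def2-SVP in the gas phase. Its counterpart for the whole step is a reaction energy in electronic energy between the separate, relaxed molecules of the two sides at ωB97M-V/def2-TZVP//B3LYP-D3(BJ)/def2-SVP in the gas phase that comes to -55.9 kcal/mol. Here too there is a shift: in electronic energy in the gas phase, the change from B3LYP-D3(BJ)/def2-SVP to ωB97M-V/def2-TZVP//B3LYP-D3(BJ)/def2-SVP raises the barrier, counted from the separated molecules, by 4.5 kcal/mol.

The remaining two single points share a name and differ in basis set. With the split-valence basis set, the saddle point has a barrier of 8.6 kcal/mol in electronic energy above the separated molecules at ωB97X-D/def2-SVP//B3LYP-D3(BJ)/def2-SVP in the gas phase. The two sides of the step are separated by a reaction energy in electronic energy between the separate, relaxed molecules of the two sides at ωB97X-D/def2-SVP//B3LYP-D3(BJ)/def2-SVP in the gas phase that comes to -55.3 kcal/mol. For this level, in electronic energy in the gas phase, the change from B3LYP-D3(BJ)/def2-SVP to ωB97X-D/def2-SVP//B3LYP-D3(BJ)/def2-SVP raises the barrier, counted from the separated molecules, by 3.9 kcal/mol.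

The triple-zeta basis set completes the series with a barrier of 10.6 kcal/mol in electronic energy above the separated molecules at ωB97X-D/def2-TZVP//B3LYP-D3(BJ)/def2-SVP in the gas phase. The whole step then has a reaction energy in electronic energy between the separate, relaxed molecules of the two sides at ωB97X-D/def2-TZVP//B3LYP-D3(BJ)/def2-SVP in the gas phase that comes to -52.6 kcal/mol. The final shift is this: in electronic energy in the gas phase, the change from B3LYP-D3(BJ)/def2-SVP to ωB97X-D/def2-TZVP//B3LYP-D3(BJ)/def2-SVP raises the barrier, counted from the separated molecules, by 5.8 kcal/mol.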